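At the reactant end two molecules lie side by side, every bond still as drawn. One is `O[CH-:9][NH+:7]=[CH2:2]`, a chain of three atoms in which the methylene carbon C2 is doubly bonded to the positively charged N7, and N7 is bonded to the negatively charged C9, which bears a hydroxyl group. The other is `N[CH:5]1C[CH2:1]1`, a three-membered carbon ring whose C5 bears an amino group and whose C1 is a methylene carbon.

The product is `N[CH:5]1C[CH2:1][CH2:2][NH:7][CH:9]1O`, a six-membered ring. Reading the labels from one side of the equation to the other shows what has to happen. C9-C5 forms. C2-C1 forms. C5-C1 breaks, so the small ring opens and its three carbons are taken up into the new ring along with C2, N7 and C9. The reacting atoms C9, N7, C2, C1 and C5 make up a ring of five at the transition state.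

Three questions are open. How high is the climb? Where on the path does the transition state lie? And how do the two new bonds stand relative to each other at the top?

Two conventions come in here. For the energies, barriers are counted from the complex of the two partners; unless something else is named they are given in electronic energy, in the gas phase, at B3LYP-D3(BJ)/def2-SVP. For the bonds, the bond orders are of Wiberg's kind, in the IAO basis.

What does the molecule look like at the start of the stretch? The things to look at are the distances from the two chain ends to the ring carbons, and the length of the ring bond that has to open. The calculation finds that 4% into the stretch of the path in which the bonds change, the electronic energy at B3LYP-D3(BJ)/def2-SVP in the gas phase stands at 29.3 kcal/mol above the complex of the two partners; C9-C5 is 2.52 Å long (bond order 0.05), C2-C1 is 2.64 Å long (0.06), C5-C1 is 1.71 Å long (0.90).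

How high is the top? The calculation gives a barrier of 48.0 kcal/mol in electronic energy above the complex of the two partners at B3LYP-D3(BJ)/def2-SVP in the gas phase. On the same geometries it gives a barrier of 51.1 kcal/mol in electronic energy above the complex of the two partners at ωB97M-V/def2-TZVP//B3LYP-D3(BJ)/def2-SVP in the gas phase.

Where does that top lie? According to the calculation, the transition state comes at 28% of the stretch of the path in which the bonds change. Moreover, judged by how far the bond changes have come, the transition state is early.

How do the two new bonds stand there? The calculation finds that C2-C1 and C9-C5 are about equally far along at the transition state.

Does the path pause anywhere between the two ends? By the calculation, the path has a single stage.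

What remains is a look beyond the top, at the same three bonds: the two contacts between chain and ring, and the gap that opens between C5 and C1. The calculation finds that 49% into the stretch of the path in which the bonds change, the electronic energy at B3LYP-D3(BJ)/def2-SVP in the gas phase stands at 35.0 kcal/mol above the complex of the two partners; C9-C5 is 2.19 Å long (bond order 0.60), C2-C1 is 2.38 Å long (0.66), C5-C1 is 2.21 Å long (0.19).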